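I begin with what is drawn. The reactant is `[H]/N=[C:5]1\[NH:9][C:3]1(C)[C:1](N)=O`. It holds a ring of three atoms: C3, C5 and N9. C5 carries an exocyclic imine nitrogen. N9 carries a hydrogen. C3 has four heavy neighbours: the two ring atoms, a methyl group and a carboxamide group. That is all I need for the fork.

Two products are on offer, and both are open chains with two imine groups and one amide. In both, the ring bond C5-N9 breaks, and C3-N9 rises to a double bond. What differs is the group that leaves C3 and is found on C5.

Channel 2 is `[H]/N=[C:5]1\[NH:9][C:3]1(C)[C:1](N)=O>>[H]/N=[C:5]([C:1](N)=O)\[C:3](C)=[N:9]/[H]`. Here the carboxamide carbon is C1. C1-C3 breaks. C1-C5 forms.

Channel 1 is `[H]/N=[C:5]1\[NH:9][C:3]1(C(N)=O)[CH3:4]>>[H]/N=[C:5]([CH3:4])\[C:3](C(N)=O)=[N:9]\[H]`. Here the methyl carbon is C4. C4-C3 breaks. C4-C5 forms.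

In each channel the reacting atoms make a ring of four atoms at the transition state. I note it and move on.

Which group shifts at what cost? The forecaster reasoned that C5 would become short of electrons as its bond to N9 stretches. It reasoned that a migrating group should do best when it can bridge C3 and C5 with some electronic support of its own. The forecaster thought that a methyl group would offer only a saturated carbon, and that its bridged arrangement would be costly. The forecaster argued that the carboxamide group could lend its carbonyl pi bond and its nitrogen lone pair to C5. It reasoned that the opening of the ring would count equally for both channels, so that the difference should fall on the migrating group. The forecaster expected that channel 2 would have the lower barrier, by a stated margin.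

I fix the conventions before any energy: the level is B3LYP-D3/TZVP in the gas phase and the energies are given in electronic energy, unless something else is named; a barrier is counted from the reactant as the data set optimised it on its own. The energies are the RGD1 data set's own, at B3LYP-D3/TZVP; the set assigned each saddle point to its reaction with a trained classifier and reports no path followed from any of them at a DFT level; bond orders and charges are ours, at B3LYP-D3(BJ)/def2-SVP on the data set's geometries.

On the two barriers: the blind forecast that channel 2 would have the lower barrier holds: the barrier in electronic energy at B3LYP-D3/TZVP in the gas phase (above the reactant as the data set optimised it on its own) on channel 1, 65.0 kcal/mol, is higher than that on channel 2, 61.7 kcal/mol. The size of the gap is a separate matter, and the blind forecast of 6.0 kcal/mol for the gap by which channel 2 would lie below the other, both barriers taken in electronic energy at B3LYP-D3/TZVP in the gas phase (above the reactant as the data set optimised it on its own), came out 2.7 kcal/mol too large.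

I write the difference down once: the barrier in electronic energy at B3LYP-D3/TZVP in the gas phase (above the reactant as the data set optimised it on its own) of channel 2 lies 3.3 kcal/mol below that of channel 1. No winner is named among these channels: the data set holds further channels from this reactant that are not told here.

Now the saddle points, one at a time. Channel 2 comes up with 2.25 Å for C1-C5 and 1.95 Å for C1-C3 and 2.44 Å for C5-N9 at the transition state of channel 2. For the migrating carbon I set its two contacts side by side: C1-C3 at the transition state of channel 2, 1.95 Å, is shorter than C1-C5, 2.25 Å.

Channel 1 has 2.15 Å for C4-C5 and 1.91 Å for C4-C3 and 2.38 Å for C5-N9 at the transition state of channel 1. The same check on the methyl carbon: C4-C5 at the transition state of channel 1, 2.15 Å, is longer than C4-C3, 1.91 Å.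

Lengths alone do not say how far a bond has changed. For that I need bond orders, and the bond orders are of Wiberg's kind, in the IAO basis, at B3LYP-D3(BJ)/def2-SVP on the data set's geometries. In channel 2, C5-N9 is further along than C1-C3 at the transition state of channel 2, and C1-C3 is further along than C1-C5 at the transition state of channel 2. I ask the same of channel 1: at the transition state of channel 1, C4-C3 is less advanced than C5-N9, and C4-C3 is further along than C4-C5 at the transition state of channel 1.

Where do the saddle points sit between the two sides? In the calculation, the transition state is central in both channels. On the overall measures, the two channels are about the same in the mean share of their change in bond order that the three forming and breaking bonds have made and the synchronicity, all at the transition state.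

What sets them apart, then? The ring bond is common to both, and I can compare it directly: C5-N9 at the transition state of channel 2, 2.44 Å, is longer than that bond at the transition state of channel 1, 2.38 Å.

One question remains, the energy of the products. Both are diimines that have the same connectivity and differ only in imine E/Z geometry, and the reaction energy in electronic energy at B3LYP-D3/TZVP in the gas phase (between the molecules of the two sides, each as the data set optimised it on its own) on channel 1, -22.3 kcal/mol, and that on channel 2, -22.1 kcal/mol, are about the same.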